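Before any energy, look at what is attached where. Here is the chloro member as drawn: `Br[C:1]([CH:3]=[CH2:2])=[CH2:6].O=C1C=C(Cl)C(=O)[CH:8]=[CH:4]1>>O=C1C=C(Cl)C(=O)[C@@H:8]2[CH2:2][CH:3]=[C:1](Br)[CH2:6][C@H:4]12`. The diene is `[CH2:2]=[CH:3][C:1](=[CH2:6])Br`, and its ring partner is `O=C1[CH:4]=[CH:8]C(=O)C(Cl)=C1`. Of the four diene carbons, C1 carries the bromine, C3 carries one hydrogen, and C2 and C6 are the two methylene ends. On the ring partner the carbons that react are C8 and C4. Each of them carries one hydrogen and each is bonded to a carbonyl carbon. A double bond joins the two, and the ring holds a second double bond, the one that carries the chlorine. So the groups on or beside the reacting atoms are the bromine on C1 and the two carbonyls flanking C8 and C4.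

All four members share the same bond work. Two bonds form, C2-C8 and C6-C4, and no bond breaks as drawn. At the transition state the reacting atoms form a ring of six atoms: C2, C3, C1, C6, C4 and C8. Going over to the product, C2-C3 drops to a single bond, C1-C6 drops to a single bond, C8-C4 drops to a single bond, and C3-C1 rises to a double bond. The product of the chloro member is `O=C1C=C(Cl)C(=O)[C@@H:8]2[CH2:2][CH:3]=[C:1](Br)[CH2:6][C@H:4]12`, with the bromine still on C1 and the chlorine still on its ring double bond.

The series varies one thing, and the diene stays as it is. The chlorine of the partner above gives way to bromine in `O=C1[CH:4]=[CH:8]C(=O)C(Br)=C1`, to a methylthio group in `CSC1=CC(=O)[CH:4]=[CH:8]C1=O` and to fluorine in `O=C1[CH:4]=[CH:8]C(=O)C(F)=C1`. The varied group sits on no reacting atom. It stands on a ring carbon that is bonded to the carbonyl carbon next to C8. That ring carbon lies two bonds from C8 and three bonds from C4. By the atom that touches the ring, the members fall into two groups: chloro, bromo and fluoro each put a single halogen atom there, while methylthio puts a sulfur that carries a methyl group. In all four, as drawn, C2 pairs with C8 and C6 pairs with C4.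

That leaves several things open. How high is the barrier, member by member, when the change sits this many bonds from the reacting carbons? Does the energy of the overall reaction shift from one member to the next? And does anything at the transition state itself, the new bonds or the charges on the carbons that join, differ across the series?

Now to the energies, where what follows is electronic energy at ωB97M-V/def2-TZVP on geometries from B3LYP-D3(BJ)/def2-SVP in the gas phase, with each barrier counted from the separated molecules, wherever nothing else is named. Each member's transition state is the exo one; the endo paths are not compared here. The calculation lines the four up in rising order of the barrier in electronic energy above the separated molecules at ωB97M-V/def2-TZVP//B3LYP-D3(BJ)/def2-SVP in the gas phase: the bromo member, 15.7 kcal/mol, and the chloro member, 15.8 kcal/mol, and the methylthio member, 15.8 kcal/mol, and the fluoro member, 15.9 kcal/mol, about the same. That leaves a range of 0.2 kcal/mol between the lowest and the highest value of the barrier in electronic energy above the separated molecules at ωB97M-V/def2-TZVP//B3LYP-D3(BJ)/def2-SVP in the gas phase in the series.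

The next quantity is the energy of the whole reaction, from the two separate molecules to the bicyclic product. Every member makes the same two bonds and closes the same new ring. How does that energy run through the series? Computed, the members stand in rising order of the reaction energy in electronic energy between the separate, relaxed molecules of the two sides at ωB97M-V/def2-TZVP//B3LYP-D3(BJ)/def2-SVP in the gas phase: the fluoro member, -46.1 kcal/mol, and the bromo member, -46.0 kcal/mol, and the chloro member, -46.0 kcal/mol, and the methylthio member, -46.0 kcal/mol, about the same.

Then the transition state itself. For what comes next, the charges are IAO charges and the bond orders are of Wiberg's kind, in the IAO basis, at B3LYP-D3(BJ)/def2-SVP. Where along the path does the transition state stand? The transition state is early in all four members.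

How far has each new bond come, member by member? C2-C8 has made 32% of its change in bond order at the transition state of the chloro member, and C6-C4 has made 37% of its change in bond order. Swap the chlorine for bromine and C2-C8 has made 32% of its change in bond order at the transition state of the bromo member, and C6-C4 has made 37% of its change in bond order. Going to sulfur on the ring, C2-C8 has made 31% of its change in bond order at the transition state of the methylthio member, while C6-C4 has made 38% of its change in bond order. With fluorine in that place, C2-C8 has made 31% of its change in bond order at the transition state of the fluoro member, and C6-C4 has made 38% of its change in bond order.

Last come the charges on the carbons that join. What does C8, two bonds from the ring carbon with the group, carry across the series? The three halogen members show a charge of -0.18 e on C8 at the transition state of the chloro member, a charge of -0.18 e on C8 at the transition state of the bromo member and a charge of -0.19 e on C8 at the transition state of the fluoro member. Beside them stands a charge of -0.18 e on C8 at the transition state of the methylthio member. And C4, three bonds from that ring carbon? The same three show a charge of -0.17 e on C4 at the transition state of the chloro member, a charge of -0.17 e on C4 at the transition state of the bromo member and a charge of -0.17 e on C4 at the transition state of the fluoro member. Beside those stands a charge of -0.16 e on C4 at the transition state of the methylthio member. What about the methylene end C6 of the diene, the partner of C4 in the new bond? The halogen members show a charge of -0.24 e on C6 at the transition state of the chloro member, a charge of -0.24 e on C6 at the transition state of the bromo member and a charge of -0.24 e on C6 at the transition state of the fluoro member. Beside them stands a charge of -0.25 e on C6 at the transition state of the methylthio member.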